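`COC(=O)[C:6](C)=[N+:5]=[N-:1].C1COC([C:4]#[CH:7])O1`

The bonds that have to be made are C6-C4 and N1-C7, and the step of the 1,3-dioxolan-2-yl member draws them in full: `COC(=O)[C:6](C)=[N+:5]=[N-:1].C1COC([C:4]#[CH:7])O1>>COC(=O)[C@@:6]1(C)[N:5]=[N:1][CH:7]=[C:4]1C1OCCO1`. What else changes in that drawing? C6-N5 drops to a single bond, and C4-C7, drawn triple in the reactant, is drawn double in the product. No bond breaks outright as drawn. The atoms C6, N5, N1, C7 and C4 end up in one ring of five atoms, and that much can be read from the drawing alone, with no calculation at all.

What stays the same from member to member? All five share the reactant `COC(=O)[C:6](C)=[N+:5]=[N-:1]`. Its C6 carries a methyl group and a methoxycarbonyl group, N5 bears the formal positive charge and N1 the formal negative charge. In all five, C6 is joined to C4 and N1 to C7, and C7 carries a hydrogen.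

What differs, then, and where does it stand? One group differs, and it stands directly on C4, a reacting atom. The second reactants are, in turn, `[CH:7]#[C:4]C1OCCO1`, `[CH:7]#[C:4]c1ccncc1`, `[CH:7]#[C:4]CC(C)C`, `[CH:7]#[C:4]C(OC)OC` and `[CH:7]#[C:4]CC(=O)OC`. The drawings sort them by the atom attached to C4. In the 1,3-dioxolan-2-yl and dimethoxymethyl groups that atom is a carbon with two oxygen atoms on it. In the first of these both oxygen atoms belong to a ring of five atoms, and in the second each carries its own methyl group. In the isobutyl and (methoxycarbonyl)methyl groups that atom is a methylene carbon, which leads on to a carbon with two methyl groups in the one case and to an ester carbonyl in the other. In the 4-pyridyl group it is a ring carbon, in a ring of six atoms with its nitrogen opposite the point of attachment.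

That gives three sorts of group as drawn. Does the height of the step differ among the members at all, and by how much? Every height needs a stated footing, and here the setting, unless another is named: electronic energy, ωB97M-V/def2-TZVP//B3LYP-D3(BJ)/def2-SVP, the gas phase, with a barrier measured from the complex of the two partners. With that footing fixed, how high is each barrier? In rising order of the barrier in electronic energy above the complex of the two partners at ωB97M-V/def2-TZVP//B3LYP-D3(BJ)/def2-SVP in the gas phase: the 1,3-dioxolan-2-yl member, 21.5 kcal/mol, and the dimethoxymethyl member, 22.0 kcal/mol, and the 4-pyridyl member, 22.5 kcal/mol, about the same; the (methoxycarbonyl)methyl member, 23.7 kcal/mol, and the isobutyl member, 23.8 kcal/mol, about the same. The spread comes to a range of 2.3 kcal/mol between the lowest and the highest value of the barrier in electronic energy above the complex of the two partners at ωB97M-V/def2-TZVP//B3LYP-D3(BJ)/def2-SVP in the gas phase in the series.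

Heights alone leave a sceptic with a list. What has to be known next is what else changes from member to member, one quantity at a time. Charges and bond orders each need a definition, and the bond orders are of Wiberg's kind, in the IAO basis and the charges are IAO charges, at B3LYP-D3(BJ)/def2-SVP. Where on the path do the saddle points stand? The transition state is early in all five members.

How far apart are the atoms of the two new bonds at that point? For the bond at C4, in rising order of the length of C6-C4 at the transition state: the dimethoxymethyl member, 2.27 Å, and the 1,3-dioxolan-2-yl member, 2.28 Å, and the isobutyl member, 2.29 Å, and the (methoxycarbonyl)methyl member, 2.30 Å, about the same; the 4-pyridyl member, 2.35 Å. For the bond at C7, in rising order of the length of N1-C7 at the transition state: the 4-pyridyl member, 2.09 Å; the (methoxycarbonyl)methyl member, 2.17 Å, and the isobutyl member, 2.17 Å, and the dimethoxymethyl member, 2.19 Å, and the 1,3-dioxolan-2-yl member, 2.20 Å, about the same. Which of the two new bonds has come further? The calculation speaks on this for three of the members. N1-C7 and C6-C4 are about equally far along at the transition state of the (methoxycarbonyl)methyl member. Then C6-C4 and N1-C7 are about equally far along at the transition state of the 1,3-dioxolan-2-yl member, and at the transition state of the isobutyl member, N1-C7 and C6-C4 are about equally far along.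

The group that varies stands on C4, and the atom to question next is C4 itself. What charge does it carry at the saddle point? The two members with two oxygen atoms on the carbon next to C4 carry a charge of -0.10 e on C4 at the transition state of the 1,3-dioxolan-2-yl member and a charge of -0.08 e on C4 at the transition state of the dimethoxymethyl member. The two members with a methylene carbon next to C4 carry a charge of -0.05 e on C4 at the transition state of the isobutyl member and a charge of -0.05 e on C4 at the transition state of the (methoxycarbonyl)methyl member. The remaining member carries a charge of -0.06 e on C4 at the transition state of the 4-pyridyl member. Does the charge on C4 at the transition state go along with the barrier here?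

Among the five members, in every pair that differs in both, the lower barrier in electronic energy above the complex of the two partners at ωB97M-V/def2-TZVP//B3LYP-D3(BJ)/def2-SVP in the gas phase goes with the more negative charge on C4 at the transition state; in two further pairs the barrier differs though that charge does not.

The next quantity is the reaction energy. The 1,3-dioxolan-2-yl group comes with a reaction energy of -45.7 kcal/mol in electronic energy between the minima at the two ends of the path at ωB97M-V/def2-TZVP//B3LYP-D3(BJ)/def2-SVP in the gas phase for the 1,3-dioxolan-2-yl member. The dimethoxymethyl group comes with a reaction energy of -46.3 kcal/mol in electronic energy between the minima at the two ends of the path at ωB97M-V/def2-TZVP//B3LYP-D3(BJ)/def2-SVP in the gas phase for the dimethoxymethyl member. The 4-pyridyl group comes with a reaction energy of -44.4 kcal/mol in electronic energy between the minima at the two ends of the path at ωB97M-V/def2-TZVP//B3LYP-D3(BJ)/def2-SVP in the gas phase for the 4-pyridyl member. The (methoxycarbonyl)methyl group comes with a reaction energy of -43.6 kcal/mol in electronic energy between the minima at the two ends of the path at ωB97M-V/def2-TZVP//B3LYP-D3(BJ)/def2-SVP in the gas phase for the (methoxycarbonyl)methyl member. The isobutyl group comes with a reaction energy of -43.1 kcal/mol in electronic energy between the minima at the two ends of the path at ωB97M-V/def2-TZVP//B3LYP-D3(BJ)/def2-SVP in the gas phase for the isobutyl member. Does the reaction energy go along with the barrier here?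

Among the five members, in every pair that differs in both, the lower barrier in electronic energy above the complex of the two partners at ωB97M-V/def2-TZVP//B3LYP-D3(BJ)/def2-SVP in the gas phase goes with the lower reaction energy between the minima at the two ends of the path; in one further pair the barrier differs though the reaction energy does not.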